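How far along its path has this step come at the saddle point, and does it stand where others of its kind stand?

Begin with the bonds in the reaction as drawn, `O=[C:9]1[C@H:7]2[C@H](c3ccc(Br)cc3)C[C@H:8]([CH:1]=[CH:2]2)[O:5]1>>O=[C:9]=[O:5].Brc1ccc([C@@H]2C[CH:8]=[CH:1][CH:2]=[CH:7]2)cc1`: C7-C9 and C8-O5 are the two that break.

As drawn, from left to right, this step is a retro-Diels-Alder loss of carbon dioxide from the bicyclic adduct of a 2-pyrone and an alkene.

C7-C9 joins two carbons, C8-O5 joins a carbon to an oxygen, and each has one end on a bridgehead. Look at what surrounds those bonds in the reactant, `O=[C:9]1[O:5][C@H:8]2[CH:1]=[CH:2][C@@H:7]1[C@H](c1ccc(Br)cc1)C2`, a bicyclic lactone in which each ring has six members. The two bridgeheads are C7 and C8, and each carries one hydrogen. Three bridges of two atoms join them. One is the ester bridge: C9, which bears the carbonyl oxygen, is bonded to C7, and O5 is bonded to C8. One is the alkene bridge, with C2 on C7 and C1 on C8, and the double bond drawn between C2 and C1. The third is saturated, and neither of its carbons carries a label. Its carbon on C7 bears a hydrogen and a phenyl ring with bromine para to the point of attachment, while its carbon on C8 is a methylene. So the aryl group stands next to C7, and C8 has the methylene and C1 as its carbon neighbours.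

Now the products. O5-C9 rises to a double bond, and with the carbonyl oxygen on the other side of C9 this gives carbon dioxide, `O=C=O`. The other product is `Brc1ccc([C@H]2[CH:7]=[CH:2][CH:1]=[CH:8]C2)cc1`, whose ring has six members. In that ring C7-C2 rises to a double bond, C1-C8 rises to a double bond and C2-C1 drops to a single bond, so the atoms C7, C2, C1 and C8 form a conjugated diene. C1 and C2 each carry one hydrogen on both sides of the arrow. The aryl-bearing carbon and the methylene keep their bonds, and they close the ring between C7 and C8.

Energies are electronic, at B3LYP-D3(BJ)/def2-SVP in the gas phase, counted from the minimum at the reactant end of the path; how far a bond has come means the share made of its change in Wiberg bond order between the path's two ends. The step has a barrier of 31.5 kcal/mol and a reaction energy of -8.4 kcal/mol. The saddle point in numbers: C7-C9 1.78 Å (bond order 0.60) and C8-O5 2.20 Å (bond order 0.26). At the saddle point the two breaking bonds have come 54% of their way on the mean; its class, 246 steps computed alike, has a median of 54%, with eight of ten from 53% to 55%: this step lies at that median. Of these steps the half with a reaction energy of -9.5 kcal/mol or under has its saddle points at a median of 54%, the other half at 54%: within a point of each other: in this class the two halves do not part; this step is of the less downhill half. Its class beside two others computed alike, in the order of their median reaction energies; each gives that median and the median of how far the bonds have come at the saddle points: a diimide reduction of an alkyne, 76 steps: -89.2 kcal/mol, 16%; this step's class, 246 steps: -9.5 kcal/mol, 54%; a loss of dinitrogen from a diazirine to a carbene, 59 steps: +3.0 kcal/mol, 39%. In 0 of every 100 steps of this step's class the bond that stands in C7-C9's place is further along at the saddle point than the one in C8-O5's, in 100 the other way round; in 0 the two are level or no call can be made; in this step C8-O5 is the further along. Eight of ten or more of the steps of this step's class keep within one point of its median; allow for as much on a next step of the class. At the more reliable ωB97M-V/def2-TZVP the median reaction energy for the loss of dinitrogen from a diazirine to a carbene would be about -2 kcal/mol in place of +3.0 kcal/mol, so over half of the steps counted for it are downhill, not uphill.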